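Let us begin with what sits on the reacting atoms, before anything else goes on the board. The azide is `C[N:1]=[N+:5]=[N-:9]`: N1 carries a methyl group, and N5 and N9 carry no group at all. The partner in our opening example is the alkyne `[CH:2]#[C:6]CC(C)(C)C`. C2 is the terminal carbon with its hydrogen, and C6 is the internal carbon, which carries a methylene group. That methylene holds the tert-butyl group. The whole change, as drawn, is `C[N:1]=[N+:5]=[N-:9].CC(C)(C)C[C:6]#[CH:2]>>CC(C)(C)C[c:6]1[n:9][n:5][n:1](C)[cH:2]1`. We read off two new bonds, N1-C2 and N9-C6, and the drawn product has a ring of five atoms: N1, N5, N9, C6 and C2. The methyl group stays on N1, the hydrogen stays on C2, and the methylene stays on C6.

Now we bring in the other three members. The azide is the same in all four, and each alkyne has the same terminal carbon and the same methylene on C6. What differs is the group that the methylene holds. The three remaining alkynes are `C#CCc1ccccc1F`, `C#CCc1ccccc1Cl` and `C#CCc1ccc(F)cc1`. In each of these a benzene ring stands on the methylene. In the 2-fluorophenyl and 2-chlorophenyl members the halogen stands on the ring carbon right next to the one holding the methylene. In the 4-fluorophenyl member the fluorine stands on the ring carbon opposite that one. The tert-butyl member has no ring in that place and no halogen. We therefore have three groups on the board: one member with an alkyl group, two with a halogen beside the methylene-bearing ring carbon, and one with a halogen opposite it. All of this variation lies beyond the methylene, and no member changes an atom of the new ring.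

What could we say from these drawings alone? The forecaster reasoned that the azide would be the electron-rich partner. It reasoned that a triple bond made slightly poorer in electrons would react with a lower barrier. The forecaster expected that the alkyl group of the tert-butyl member would push density into the triple bond through the methylene and raise the barrier. The forecaster judged that a phenyl ring on the methylene would pull mildly by induction, and that a halogen on that ring would add to the pull. It thought that a halogen beside the methylene would be felt at the triple bond more strongly than a fluorine opposite it. The forecaster reasoned that such a neighbouring halogen could lie near the azide and offer a weak contact, and that chlorine would make a better contact than fluorine. The forecaster expected that the barriers would rise from the 2-chlorophenyl member to the 2-fluorophenyl member, then to the 4-fluorophenyl member, then to the tert-butyl member.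

Now we need energies on the board. Unless something else is named, an energy here is an electronic energy at ωB97M-V/def2-TZVP on geometries from B3LYP-D3(BJ)/def2-SVP in the gas phase, and a barrier is counted from the complex of the two partners. On the four barriers, the blind forecast that the barriers would rise in the order the 2-chlorophenyl member, the 2-fluorophenyl member, the 4-fluorophenyl member and the tert-butyl member stays open: the calculation does not settle it: in rising order of the barrier in electronic energy above the complex of the two partners at ωB97M-V/def2-TZVP//B3LYP-D3(BJ)/def2-SVP in the gas phase: the 2-chlorophenyl member, 23.1 kcal/mol, and the 4-fluorophenyl member, 23.1 kcal/mol, and the 2-fluorophenyl member, 23.3 kcal/mol, and the tert-butyl member, 23.9 kcal/mol, about the same. We also note a range of 0.8 kcal/mol between the lowest and the highest value of the barrier in electronic energy above the complex of the two partners at ωB97M-V/def2-TZVP//B3LYP-D3(BJ)/def2-SVP in the gas phase in the series.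

The geometries come with energies of their own, and we write those in a second column. It opens with a barrier for the 2-chlorophenyl member of 19.4 kcal/mol in electronic energy above the complex of the two partners at B3LYP-D3(BJ)/def2-SVP in the gas phase. Beside it we put a barrier for the 2-fluorophenyl member of 19.0 kcal/mol in electronic energy above the complex of the two partners at B3LYP-D3(BJ)/def2-SVP in the gas phase. Our third entry is a barrier for the 4-fluorophenyl member of 18.9 kcal/mol in electronic energy above the complex of the two partners at B3LYP-D3(BJ)/def2-SVP in the gas phase. The fourth entry is a barrier for the tert-butyl member of 20.0 kcal/mol in electronic energy above the complex of the two partners at B3LYP-D3(BJ)/def2-SVP in the gas phase. Across this column the calculation has a range of 1.1 kcal/mol between the lowest and the highest value of the barrier in electronic energy above the complex of the two partners at B3LYP-D3(BJ)/def2-SVP in the gas phase in the series.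

Which other quantity changes from member to member? We take the reaction energy for closing the ring. Across the four, in rising order of the reaction energy in electronic energy between the minima at the two ends of the path at ωB97M-V/def2-TZVP//B3LYP-D3(BJ)/def2-SVP in the gas phase: the 2-chlorophenyl member, -73.3 kcal/mol, and the 4-fluorophenyl member, -73.2 kcal/mol, and the 2-fluorophenyl member, -72.5 kcal/mol, about the same; the tert-butyl member, -71.1 kcal/mol.

Next we go to the saddle point itself and to the two new bonds. The bond orders are of Wiberg's kind, in the IAO basis and the charges are IAO charges, at B3LYP-D3(BJ)/def2-SVP. The transition state is early in all four members. Now the two forming bonds, member by member. N1-C2 at the transition state of the tert-butyl member, 2.17 Å, is shorter than N9-C6, 2.21 Å. N1-C2 and N9-C6 are about equally far along at the transition state of the tert-butyl member. Next on the board we write lengths of 2.17 Å for N1-C2 and 2.20 Å for N9-C6 at the transition state of the 2-fluorophenyl member. N1-C2 and N9-C6 are about equally far along at the transition state of the 2-fluorophenyl member. N1-C2 at the transition state of the 2-chlorophenyl member, 2.19 Å, and N9-C6, 2.20 Å, are about the same, and N1-C2 at the transition state of the 4-fluorophenyl member, 2.18 Å, and N9-C6, 2.20 Å, are about the same.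

One atom remains for us to compare across the series, the terminal carbon C2. We write down a charge of -0.20 e on C2 at the transition state of the 2-chlorophenyl member, then a charge of -0.21 e on C2 at the transition state of the 2-fluorophenyl member and a charge of -0.21 e on C2 at the transition state of the 4-fluorophenyl member. Beside these stands a charge of -0.22 e on C2 at the transition state of the tert-butyl member.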